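Note to self: read the drawing first, numbers afterwards. In `C/[N:9]=[N+:8](\C)[N-:1]C.C[CH:5]=[CH2:7]>>C[N:9]1[N:8](C)[N:1](C)[C@@H:5](C)[CH2:7]1`, each of N1, N8 and N9 carries a methyl group; on the alkene, C5 carries a methyl group and C7 is a bare methylene end. N8 has the formal plus charge and N1 the formal minus.

The step drawn here, read from left to right, is a 1,3-dipolar cycloaddition of an azimine to an alkene.

Partner A is `C/[N:9]=[N+:8](\C)[N-:1]C`, which bears N1, N8 and N9, and partner B is `[CH2:7]=[CH:5]C`, which bears C5 and C7.

N9-C7 and N1-C5 are the two new bonds. N9-N8 drops to a single bond, and C7-C5 drops to a single bond. A five-membered ring closes.

What is open? First, how long are the new bonds at the top of the path? The optimised structure has lengths of 2.10 Å for N9-C7 and 2.14 Å for N1-C5 at the transition state. This transition state is endo, and its reacting atoms form a ring of five. For scale, the path ends with N9-C7 measuring 1.45 Å at the product end of the path and N1-C5 measuring 1.49 Å.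

On to the bond orders: charges are IAO charges and bond orders are Wiberg bond orders in the IAO basis, at B3LYP-D3(BJ)/def2-SVP.

Which of the two new bonds has come further? The calculation has N9-C7 with a bond order of 0.42 at the transition state and N1-C5 with a bond order of 0.40. N9-C7 has covered 42% of the way to its product bond order, and N1-C5 has covered 41% of the way to its product bond order. N9-C7 and N1-C5 are about equally far along at the transition state. The bonds of the starting frame stand at N9-N8 with a bond order of 1.26 at the transition state, N8-N1 with a bond order of 1.27 and C7-C5 with a bond order of 1.48.

Where between the two ends does this point lie? This is a central transition state. And the course of the path? Along the path N9-C7 and N1-C5 change together, and along the path the bonds change in one stage.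

Does either partner hand electrons to the other on the way up? The computed charges are a net charge of 0.01 e on partner A at the transition state and a net charge of -0.01 e on partner B at the transition state.

Now the energies. Energies are given in electronic energy at PBE0-D3(BJ)/def2-SVP//B3LYP-D3(BJ)/def2-SVP in the gas phase, unless something else is named, and a barrier is counted from the separated molecules. How high is the climb? The calculation puts it at a barrier in electronic energy above the separated molecules at PBE0-D3(BJ)/def2-SVP//B3LYP-D3(BJ)/def2-SVP in the gas phase that comes to 14.8 kcal/mol.

What does it cost to bend each partner into shape? The electronic distortion energy of partner B at B3LYP-D3(BJ)/def2-SVP in the gas phase, 10.2 kcal/mol, is smaller than that of partner A, 21.2 kcal/mol. The 21.2 kcal/mol of electronic energy to distort partner A, the 10.2 kcal/mol of electronic energy to distort partner B and the electronic interaction energy of -15.5 kcal/mol between them add up to the barrier of 15.9 kcal/mol in electronic energy above the separated molecules at B3LYP-D3(BJ)/def2-SVP in the gas phase.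

Where does the step end? It ends at a -36.6 kcal/mol reaction energy in electronic energy between the separate, relaxed molecules of the two sides at PBE0-D3(BJ)/def2-SVP//B3LYP-D3(BJ)/def2-SVP in the gas phase. On the same geometries the more reliable ωB97M-V/def2-TZVP gives this step a barrier of 20.6 kcal/mol and a reaction energy of -32.5 kcal/mol.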